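Start at the reactant end of the path, before any bond has started to change, and trust only what is drawn: `C[C:2](C)(/[CH:4]=[CH:7]/c1cccc(Cl)c1)[S:8][C:3]#[N:1]>>C[C:2](C)=[CH:4][C@H:7](c1cccc(Cl)c1)[N:1]=[C:3]=[S:8]`.

On the left, C2 carries two methyl groups, S8 and C4. S8 is joined to C3, and C3 is triply bonded to N1. C4 is doubly bonded to C7, and C7 bears the aryl ring with its chlorine. On the right, N1 is bonded to C7, C3 stands between N1 and S8 in the isothiocyanate group, and C2 is doubly bonded to C4.

Setting the two sides against each other shows what has to change. N1-C7 forms and S8-C2 breaks. C3-S8 rises to a double bond, and so does C2-C4. C4-C7 drops to a single bond. N1-C3 goes from a triple to a double bond. The atoms N1, C3, S8, C2, C4 and C7 make a chain of six, and the new bond joins its two ends.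

The step drawn here, read from left to right, is a [3,3]-sigmatropic rearrangement of an allylic cyanate or thiocyanate to an isocyanate or isothiocyanate.

When each of these bonds moves and what the change costs are open, and for those the calculation has to speak. For the energies, what follows is electronic energy at B3LYP-D3(BJ)/def2-SVP in the gas phase, with each barrier counted from the minimum at the reactant end of the path, wherever nothing else is named. For the bonds, by bond order is meant the Wiberg bond order in the IAO basis, by charge the IAO charge.

The atoms to watch are N1 and C7 on one side, S8 and C2 on the other. How long are N1-C7 and S8-C2 on the climb? 51% of the way along the stretch of the path in which the bonds change, the electronic energy at B3LYP-D3(BJ)/def2-SVP in the gas phase lies 13.5 kcal/mol above the minimum at the reactant end of the path; N1-C7 measures 2.39 Å (bond order 0.16), S8-C2 measures 2.83 Å (0.22).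

Do these two bonds change together, or one after the other? Along the path S8-C2 changes before N1-C7. Where exactly does each reach its midpoint? S8-C2 is half changed at 29% of the stretch of the path in which the bonds change, and N1-C7 is half changed at 76% of that stretch.

Where does the transition state lie? The transition state comes at 64% of that stretch. Which of the two bonds is further along at that point? S8-C2 is further along than N1-C7 at the transition state.

And how high is that point? In the calculation the climb comes out as a barrier that comes to 14.2 kcal/mol above the minimum at the reactant end of the path, in electronic energy at B3LYP-D3(BJ)/def2-SVP in the gas phase. Beside it stands a barrier that comes to 23.3 kcal/mol above the minimum at the reactant end of the path, in electronic energy at ωB97M-V/def2-TZVP//B3LYP-D3(BJ)/def2-SVP in the gas phase.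

Now back to the same two pairs of atoms. Beyond the transition state, what is left of S8-C2, and how close has C7 come to N1? 74% of the way along the stretch of the path in which the bonds change, the electronic energy at B3LYP-D3(BJ)/def2-SVP in the gas phase lies 13.3 kcal/mol above the minimum at the reactant end of the path; N1-C7 measures 1.97 Å (bond order 0.45), S8-C2 measures 3.08 Å (0.07).

From the point at 74% of that stretch the energy has 21.0 kcal/mol yet to fall to the minimum at the product end of the path. The calculation assigns the step a reaction energy that comes to -7.7 kcal/mol between the minima at the two ends of the path, in electronic energy at B3LYP-D3(BJ)/def2-SVP in the gas phase. B3LYP-D3(BJ)/def2-SVP puts this step's reaction energy too low: on the same geometries ωB97M-V/def2-TZVP gives -1.7 kcal/mol.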